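`C[N+:4](=[CH2:5])[CH2-:7].CS[C:3]#[C:1]C>>CS[C:3]1=[C:1](C)[CH2:5][N:4](C)[CH2:7]1`

`C/[N+:4]([CH2-:7])=[CH:5]/C.CS[C:3]#[C:1]C>>CS[C:3]1=[C:1](C)[C@H:5](C)[N:4](C)[CH2:7]1`

The pair shown is made of two reactions of a single class: each time, from left to right as drawn, a 1,3-dipolar cycloaddition of an azomethine ylide to an alkyne.

The hydrogen member and the methyl member have the same alkyne on the left-hand side: C1 carries a methyl group, C3 a methylthio group, and C1-C3 is a triple bond. Beside it stands the azomethine ylide, a chain of C5, N4 and C7 with a methyl group on N4. N4 bears a positive charge, C7 a negative charge, and C5-N4 is a double bond. The right-hand side of each reaction is one neutral molecule with a ring of five atoms: C1, C5, N4, C7 and C3. That ring has two bonds that the left-hand side lacks, C5-C1 and C7-C3. C5-N4 drops to a single bond, and C1-C3 drops to a double bond. The formal charges on N4 and C7 are gone. The one group that is changed sits directly on C5, an atom whose bonds change. In the hydrogen member, C5 carries two hydrogens on both sides of the reaction. In the methyl member, a methyl group takes the place of one of those hydrogens: on the left-hand side it stands on the double-bonded C5, and on the right-hand side on ring atom C5, which is bonded to N4 and C1.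

Neither the kind of energy nor the medium changes: each number is an electronic reaction energy in the gas phase; either member's reaction energy is a difference between the separate, relaxed molecules of the two sides: right-hand side less left-hand side; the four numbers rest on the structures optimised at B3LYP-D3(BJ)/def2-SVP; lower means more negative or less positive, and a lower member is named only where the two differ by more than 1.0 kcal/mol.

The hydrogen member has a reaction energy of -85.5 kcal/mol at B3LYP-D3(BJ)/def2-SVP, the methyl member one of -83.4 kcal/mol: a difference of 2.1 kcal/mol, and the hydrogen member lies lower.

The reaction energies at B3LYP-D3(BJ)/def2-TZVP are -77.5 kcal/mol (the hydrogen member) and -75.4 kcal/mol (the methyl member); the difference comes to 2.1 kcal/mol, and the lower value belongs to the hydrogen member.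

Run the methyl member's reaction forwards and the hydrogen member's backwards, on paper: the energy of that exchange is the methyl member's reaction energy less the hydrogen member's.

On going from B3LYP-D3(BJ)/def2-SVP to B3LYP-D3(BJ)/def2-TZVP the reaction energy of the hydrogen member shifts by +8.0 kcal/mol, the one of the methyl member by +8.0 kcal/mol: the difference stays at +2.1 kcal/mol, the same to the tenth.

For 876 counted pairs from 582 reactions of the class, this change of level shifts a reaction energy by 7.4 kcal/mol and the difference within a pair by 0.4 kcal/mol, median sizes; in eight pairs out of ten the difference changes by at most 0.9 kcal/mol; for the 763 pairs that can be ranked at B3LYP-D3(BJ)/def2-SVP, the ranking at B3LYP-D3(BJ)/def2-TZVP is the same in 738, reversed in none and too close to call in 25; this pair is one of the pairs counted for the class.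

For a pair of the class that was not counted, take the difference at B3LYP-D3(BJ)/def2-TZVP to be its value at B3LYP-D3(BJ)/def2-SVP: within 0.9 kcal/mol of that value eight times out of ten; of the 763 ranked pairs the ranking survives in 738; a difference changes by 0.4 kcal/mol in the median, a reaction energy on its own shifts by 7.4 kcal/mol: at least twice as much; whether either level is right in itself, these counts do not say.

The rule holds exactly here: the difference is the same to the tenth at both settings; the ranking is the same both times: the hydrogen member lies lower at B3LYP-D3(BJ)/def2-SVP and at B3LYP-D3(BJ)/def2-TZVP.

How often such an estimate holds was counted on some computed cases of the class; for further cases it may hold less often.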